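`CC(C)C=[C:1]=[O:9].C[C:3](F)=[C:6]=O`

The bonds to be made and broken lie among C1, O9, C3 and C6 of the reaction as drawn: `CC(C)C=[C:1]=[O:9].C[C:3](F)=[C:6]=O>>CC(C)/C=[C:1]1/[O:9][C:6](=O)[C@@:3]1(C)F`. The step drawn here, read from left to right, is a [2+2] cycloaddition of two ketenes to a 4-alkylidene beta-lactone (the diketene type).

C3-C1 forms and C6-O9 forms; these are the two new bonds on the product side, and no bond breaks outright. C3-C6 drops to a single bond, and C1-O9 drops to a single bond. On the left stand two ketenes. In `CC(C)C=[C:1]=[O:9]`, C1 is the central carbon of the ketene, doubly bonded to O9 and to a carbon that bears one hydrogen and an isopropyl group. In `C[C:3](F)=[C:6]=O`, C6 is the central carbon, doubly bonded to its oxygen and to C3, and C3 bears a methyl group and a fluorine atom. On the right stands one molecule, `CC(C)/C=[C:1]1/[O:9][C:6](=O)[C@@:3]1(C)F`. It contains a four-membered ring of three carbons and one oxygen. In that ring O9 links C1 to C6, and C3 links C6 to C1. C6 is the carbonyl carbon of the lactone. C1 carries the exocyclic double bond to the carbon with the isopropyl group, and C3, bearing its methyl group and fluorine atom, is a stereocentre drawn with one configuration.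

The geometries come from B3LYP-D3(BJ)/def2-SVP and stay the same at both levels; electronic energies in the gas phase are used throughout; reaction energies are differences between the separate, relaxed molecules of the two sides. From M06-2X/def2-TZVP to ωB97M-V/def2-TZVP this step's reaction energy goes from -40.3 kcal/mol to -42.6 kcal/mol; the shift is -2.3 kcal/mol. Among the 134 steps counted for this class, the same change of level shifts the reaction energy by -1.9 kcal/mol in the median, by -2.5 kcal/mol to -1.3 kcal/mol in eight of ten; this step is among those counted and lies inside that span. For a further step in this class, take 1.9 kcal/mol off the value at M06-2X/def2-TZVP, and the result estimates its reaction energy at ωB97M-V/def2-TZVP, allowing 0.6 kcal/mol (how far the span above reaches from its median); it is the shift's spread that the margin measures: how near either level comes to the true value is another matter. This step by the rule: -40.3 kcal/mol less 1.9 kcal/mol comes to -42.2 kcal/mol, where ωB97M-V/def2-TZVP gives -42.6 kcal/mol; the difference, 0.4 kcal/mol, is inside the margin.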